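The ring of atoms in which the bonds change comes straight from the reaction as drawn, `CC[N:4]=[N+:7]=[N-:8].COC(=O)[C:9]#[C:2]C(F)(F)F>>CC[n:4]1[n:7][n:8][c:9](C(=O)OC)[c:2]1C(F)(F)F`, and at the transition state it holds five atoms: N4, N7, N8, C9 and C2. One reactant is ethyl azide, `CC[N:4]=[N+:7]=[N-:8]`, a chain of three nitrogens. N4 carries the ethyl group, N7 stands in the middle with the formal plus charge, and N8 is the end nitrogen with the formal minus charge. The other reactant, `COC(=O)[C:9]#[C:2]C(F)(F)F`, is an alkyne with one group on each end: C9 carries the methyl ester and C2 carries the trifluoromethyl group.

Now lay the two ends of the azide against the two ends of the alkyne, as the labels ask. N4-C2 forms, and this puts the nitrogen with the ethyl group beside the carbon with the trifluoromethyl group. N8-C9 forms, and this puts the end nitrogen beside the carbon with the ester. The product, `CC[n:4]1[n:7][n:8][c:9](C(=O)OC)[c:2]1C(F)(F)F`, is a triazole. Nothing leaves: every atom of both reactants ends up in this one molecule. N7 gains no new partner, and it is bonded to N4 and N8 on both sides of the arrow. Three bonds that stay in place still change. N4-N7 and N7-N8 are double bonds in the azide as drawn and ring bonds in the triazole, and C2-C9 is a triple bond in the alkyne and a ring bond in the triazole. The formal charges of the azide are gone from the product as drawn. The ethyl group, the methyl ester and the trifluoromethyl group are carried through unchanged.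

How high is the barrier for this step?

No structure was relaxed in a solvent: each number there rests on single points at the gas-phase geometries and is set against the gas phase; energies are electronic, at B3LYP-D3(BJ)/def2-SVP, the barrier counted from the complex of the two partners; 0.5 kcal/mol or less counts as about the same.

For this step the calculation gives a barrier of 14.3 kcal/mol in the gas phase.

C2 and C9 are the alkyne carbons that the two ends of the azide bond to.

The conductor-like model lowers the barrier by 0.9 kcal/mol in acetonitrile and lowers it by 0.5 kcal/mol in toluene: the second counts as about the same as in the gas phase.

SMD lowers the barrier by 1.0 kcal/mol in acetonitrile and lowers it by 0.8 kcal/mol in toluene.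

For each solvent the two continuum models, the conductor-like one and SMD, give barriers within 0.5 kcal/mol of each other.

Charges are IAO charges.

The labelled atoms are the nitrogens N4, N7 and N8 of the azide and the carbons C2 and C9 of the alkyne: N4-C2 and N8-C9 form, and N4-N7, N7-N8 and C2-C9 drop in bond order.

The labelled atoms bear 0.23 e less charge, whatever its sign, at the transition state than at the reactant end of the path.

In every 100 steps computed alike whose labelled atoms bear over 0.10 e less charge, signs aside, at the transition state, acetonitrile in the conductor-like model lowers the barrier in 31, raises it in 33 and leaves it about the same in 36: this step belongs to the 31 with the lower barrier; in SMD acetonitrile lowers this step's barrier.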